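`Fc1ccc([C:8]#[N+:2][O-:7])cc1.FC(F)(F)[C:5]#[CH:4]>>Fc1ccc(-[c:8]2[n:2][o:7][cH:4][c:5]2C(F)(F)F)cc1`

`Fc1ccccc1[C:8]#[N+:2][O-:7].FC(F)(F)[C:5]#[CH:4]>>Fc1ccccc1-[c:8]1[n:2][o:7][cH:4][c:5]1C(F)(F)F`

Taken from left to right as drawn, each of the two reactions is a 1,3-dipolar cycloaddition of a nitrile oxide to an alkyne.

Same in both: the alkyne on the left-hand side, with its triple bond C5-C4, a trifluoromethyl group on C5 and a hydrogen on C4. Its partner is the nitrile oxide, a chain of C8, N2 and O7 with a triple bond C8-N2, a formal positive charge on N2 and a formal negative charge on O7.

The right-hand side of the 4-fluorophenyl member and of the 2-fluorophenyl member is one molecule, holding a new five-membered ring: C8, N2, O7, C4, C5 and back to C8. Two bonds form. C8-C5 joins the nitrile oxide carbon to the alkyne carbon carrying the trifluoromethyl group, and O7-C4 joins the oxygen to the alkyne carbon carrying the hydrogen. No bond breaks outright. Gone are the triple bonds C8-N2 and C5-C4, both now ring bonds, and the two formal charges.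

Now the one change. The group on C8 is the 4-fluorophenyl group in the 4-fluorophenyl member and the 2-fluorophenyl group in the 2-fluorophenyl member. On both sides of each reaction this group sits directly on C8, an atom whose bonds change. Its fluorine sits further off. In the 2-fluorophenyl member, the fluorine is on the ring carbon next to the one bonded to C8. In the 4-fluorophenyl member, it is on the ring carbon straight across from that one.

Which member has the lower, that is the more negative, reaction energy is said only for differences above 1.0 kcal/mol; the same structures, optimised at B3LYP-D3(BJ)/def2-SVP, are used for both kinds of energy, and the harmonic frequencies come from that level; right-hand side less left-hand side, taken between the separate, relaxed molecules of the two sides: that is either member's reaction energy; the reaction energies compared come from the single level B3LYP-D3(BJ)/def2-SVP, for the gas phase; the conditions behind a free energy are an ideal gas at 1 atm for each molecule, and 298.15 K; a product that is one molecule has less free motion than the two reactants had, and only the free energy counts that loss of entropy.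

For the reaction energy in electronic energy the calculation returns -86.0 kcal/mol for the 4-fluorophenyl member and -84.6 kcal/mol for the 2-fluorophenyl member; the difference comes to 1.4 kcal/mol, and the lower value belongs to the 4-fluorophenyl member.

In free energy the 4-fluorophenyl member shows a reaction energy of -68.0 kcal/mol, the 2-fluorophenyl member one of -66.2 kcal/mol; the 4-fluorophenyl member's reaction energy is the lower of the two, by 1.8 kcal/mol.

The difference, the 2-fluorophenyl member's reaction energy less the 4-fluorophenyl member's, is itself a reaction energy: that of a formal exchange, the 2-fluorophenyl member's reaction run forwards and the 4-fluorophenyl member's run backwards.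

Between electronic energy and free energy the shifts in reaction energy are +18.0 kcal/mol for the 4-fluorophenyl member, +18.4 kcal/mol for the 2-fluorophenyl member; that takes the difference from +1.4 kcal/mol to +1.8 kcal/mol: a change of 0.4 kcal/mol.

For this class the count runs over 245 pairs, which draw on 172 reactions: a pair's difference changes by a median of 0.7 kcal/mol, against 17.8 kcal/mol for a reaction energy alone, both as sizes; in eight pairs out of ten the change is 1.3 kcal/mol or less; ranking is possible in electronic energy for 156 pairs: in free energy the ranking comes out the same in 143, opposite in none, too close to call in 13; this pair was itself counted for the class.

On a further pair from this class, carry the difference in electronic energy over unchanged; eight times out of ten the difference in free energy lies within 1.3 kcal/mol of that; of the 156 ranked pairs the ranking survives in 143; single reaction energies are shifted at least twice as much, 17.8 kcal/mol against 0.7 kcal/mol in the median; the accuracy of the harmonic treatment is not what these counts test.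

Carried over unchanged, this pair's difference would be off by 0.4 kcal/mol, within the 1.3 kcal/mol allowed; the 4-fluorophenyl member stays the lower member, in electronic energy and in free energy.

How often such an estimate holds was counted on some computed cases of the class; for further cases it may hold less often.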